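Which bonds have to be made and broken between the labelled atoms of `C[C@H:5]1[C:1](=[O:9])[CH2:7][CH:3]=[C:6]1c1ccoc1>>C/[CH:5]=[C:6](/c1ccoc1)[CH:3]=[CH2:7].[C-:1]#[O+:9]`?

The step drawn here, read from left to right, is a cheletropic loss of carbon monoxide from a cyclic ketone to a diene.

What is the reactant? It is a cyclic ketone, `C[C@H:5]1[C:1](=[O:9])[CH2:7][CH:3]=[C:6]1c1ccoc1`, with a five-membered ring of C5, C1, C7, C3 and C6. C1 is the carbonyl carbon and carries O9 by a double bond. Its two ring neighbours are C5 and C7. C3 and C6 are joined by the one carbon-carbon double bond of the ring.

What sits at the reacting atoms? C5 is a stereocentre and bears a methyl group and one hydrogen. C7 is a methylene carbon. C3 bears one hydrogen. C6 bears a furan ring, attached through a furan carbon that has no bond to the furan oxygen. The furan ring holds no bond that changes.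

Which bonds are lost? C5-C1 and C7-C1 break. Each of them ends at C1, so C1 keeps only O9 and the ring opens. C1 and O9 leave as carbon monoxide, `[C-:1]#[O+:9]`, drawn with a triple bond between them, a negative formal charge on C1 and a positive one on O9.

What do the four other ring atoms become? They make up the open chain of the diene `[CH2:7]=[CH:3]/[C:6](=[CH:5]\C)c1ccoc1`. C5-C6 rises to a double bond, C3-C7 rises to a double bond, and C6-C3 drops to a single bond. As drawn, the methyl group on C5 and the furan ring on C6 stand trans across the new C5-C6 double bond, and C7 is now a methylene end.

Both barriers are electronic energies in the gas phase, counted from the reactant at its lowest located minimum, on geometries from B3LYP-D3(BJ)/def2-SVP. From B3LYP-D3(BJ)/def2-SVP to B3LYP-D3(BJ)/def2-TZVP this step's barrier goes from 57.6 kcal/mol to 53.6 kcal/mol: by -4.0 kcal/mol. Its class, 378 steps computed alike, has a median of -3.5 kcal/mol for that change, with eight of ten from -4.0 kcal/mol to -2.7 kcal/mol: this step lies at the lower edge of that span. For a next step of this class computed alike: add the class's median to the barrier at B3LYP-D3(BJ)/def2-SVP and allow for 0.8 kcal/mol: so near the sum came to the barrier at B3LYP-D3(BJ)/def2-TZVP in eight of ten or more of these steps. This step's own sum, 54.1 kcal/mol, misses its barrier at B3LYP-D3(BJ)/def2-TZVP by 0.5 kcal/mol: within the allowance.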